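The forecaster in this case saw the structures, the bonds that change, the level, the medium and what was asked. It saw no number of the calculation, so every energy, length and bond order lay outside its view. The step as drawn is `C[Si](C)(C)C[CH2:4][CH2:6][O:3][CH:1]=[O:5]>>C[Si](C)(C)C[CH:4]=[CH2:6].[O:3]=[CH:1][OH:5]`. The step drawn here, read from left to right, is an ester pyrolysis (syn elimination of an acid from a carboxylic or carbonic ester).

The drawing can be read directly. C6 carries O3, and O3 is bonded to the formyl carbon C1, which also bears the carbonyl oxygen O5. C6 is joined to C4, and C4 holds H4. C4 also carries the trimethylsilylmethyl group, which puts silicon one carbon away from C4 and two carbons away from C6. Three drawn bonds change outright: H4-O5 forms, while H4-C4 and C6-O3 break. In the drawn product, C4-C6 rises to a double bond, O3-C1 rises to a double bond and C1-O5 drops to a single bond. The atoms C1, O3, C6, C4, H4 and O5 make up the reacting ring of six atoms.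

The forecaster reasoned that H4 would leave more like a proton than an atom, and that C6 would become somewhat electron-poor as it lost O3. It argued that silicon at that distance could give only weak stabilization at C6. It reasoned that the carbon-silicon bond would slightly ease the loss of H4 from C4. The barrier should then sit a little under that of an unsubstituted primary alkyl formate. The forecaster pictured all three bonds changing in one motion. It expected a stretched C6-O3 and a lengthened H4-C4 at the transition state. The forecaster concluded that the bonds should be roughly midway through their change, and that the transition state would be central.

We turn now to the computed path. Energies are given in electronic energy at B3LYP-D3(BJ)/def2-SVP in the gas phase, unless something else is named, and a barrier is counted from the minimum at the reactant end of the path. In the calculation, the path has a single stage. The climb along that path comes out as a barrier of 48.5 kcal/mol in electronic energy above the minimum at the reactant end of the path at B3LYP-D3(BJ)/def2-SVP in the gas phase. The blind forecast of 46.0 kcal/mol for the barrier in electronic energy above the minimum at the reactant end of the path at B3LYP-D3(BJ)/def2-SVP in the gas phase came out 2.5 kcal/mol too low. For the step as a whole, the computed result is a reaction energy in electronic energy between the minima at the two ends of the path at B3LYP-D3(BJ)/def2-SVP in the gas phase that comes to 9.1 kcal/mol.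

The geometry comes next, beginning with the bond that H4 leaves. The optimised structures have H4-C4 measuring 1.10 Å at the reactant end of the path and H4-C4 measuring 1.30 Å at the transition state. The forecast of 1.38 Å for H4-C4 came out 0.08 Å too long, which counts as a hit. The carbon-oxygen bond on C6 shows C6-O3 measuring 1.44 Å at the reactant end of the path and C6-O3 measuring 2.02 Å at the transition state. The forecast of 2.05 Å for C6-O3 came out 0.03 Å too long, which counts as a hit. The bond that H4 makes to the carbonyl oxygen has H4-O5 measuring 1.34 Å and H4-O5 measuring 0.99 Å at the product end of the path. The four atoms around the carbon-carbon bond of the ring show an angle H4-C4-C6-O3 of 14° at the transition state.

The saddle point has a single imaginary frequency of 1307i cm-1. Within that mode, H4-O5 makes up 51% of the stretching of the three forming and breaking bonds in the imaginary mode, while H4-C4 makes up 48% of the stretching of the three forming and breaking bonds in the imaginary mode; C6-O3 makes up 2% of the stretching of the three forming and breaking bonds in the imaginary mode.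

The electronic structure of the ring can now be described. By bond order is meant the Wiberg bond order in the IAO basis, by charge the IAO charge. The oxygen on C6 carries a charge of -0.34 e on O3 at the reactant end of the path and a charge of -0.46 e on O3 at the transition state. The carbonyl oxygen carries a charge of -0.44 e on O5 at the reactant end of the path and a charge of -0.47 e on O5 at the transition state.

For the three bonds that form or break, the saddle-point structure shows H4-C4 with a bond order of 0.47, C6-O3 with a bond order of 0.36 and H4-O5 with a bond order of 0.34. Among the remaining ring bonds one finds C4-C6 with a bond order of 1.36, O3-C1 with a bond order of 1.49 and C1-O5 with a bond order of 1.45. Set against the two ends of the path, H4-O5 stands at 44% of its change in bond order, H4-C4 stands at 52% of its change in bond order, and C6-O3 stands at 61% of its change in bond order. On average the three forming and breaking bonds stand at 52% of their change in bond order. The blind forecast that the transition state would be central holds: this is a central transition state.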